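The question is how high the barrier of the step `CC(C)(C)O[C:5](=[CH2:3])[CH2:1][S:8][C:2]#[N:4]>>CC(C)(C)O[C:5]([CH2:3][N:4]=[C:2]=[S:8])=[CH2:1]` stands, and which number deserves that name. The tert-butoxy group sits on C5, the central carbon of the allyl unit. C1 bears the sulfur S8 of the thiocyanate group, whose carbon C2 ends in the nitrogen N4, and C3 is the methylene end of the double bond to C5. The step drawn here, read from left to right, is a [3,3]-sigmatropic rearrangement of an allylic cyanate or thiocyanate to an isocyanate or isothiocyanate. N4-C3 forms and S8-C1 breaks, and the reacting atoms form a ring of six at the transition state. C1-C5 rises to a double bond and C5-C3 drops to a single bond, while C2-S8 rises to a double bond and C2-N4 drops from a triple to a double bond.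

The forecaster pictured a concerted cyclic shift without charged intermediates. It expected the oxygen on C5 to donate into the delocalized allyl fragment and ease the barrier a little. The forecaster reasoned that this oxygen should stay conjugated with a double bond on both sides. The forecaster expected the driving force to come from the change of thiocyanate to isothiocyanate with a carbon-nitrogen bond in place of a weaker carbon-sulfur bond. The forecaster concluded that the step should clearly release energy.

For the numbers, the level is ωB97M-V/def2-TZVP//B3LYP-D3(BJ)/def2-SVP in the gas phase and the energies are given in electronic energy, unless something else is named; a barrier is counted from the reactant at its lowest located minimum. On that footing the calculation arrives at a barrier in electronic energy above the reactant at its lowest located minimum at ωB97M-V/def2-TZVP//B3LYP-D3(BJ)/def2-SVP in the gas phase that comes to 30.9 kcal/mol. The blind forecast of 25.0 kcal/mol for the barrier in electronic energy above the reactant at its lowest located minimum at ωB97M-V/def2-TZVP//B3LYP-D3(BJ)/def2-SVP in the gas phase lies 5.9 kcal/mol under the calculated value.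

Zero-point energy is the vibrational energy that a molecule retains at absolute zero. With that term included, the step has a barrier in electronic energy with zero-point energy above the reactant at its lowest located minimum at ωB97M-V/def2-TZVP//B3LYP-D3(BJ)/def2-SVP in the gas phase that comes to 30.2 kcal/mol. Read as a shift, going from electronic energy to electronic energy with zero-point energy at B3LYP-D3(BJ)/def2-SVP in the gas phase moves the barrier, counted from the reactant at its lowest located minimum, by 0.7 kcal/mol, which counts as about the same. Next comes enthalpy, with a barrier in enthalpy above the reactant at its lowest located minimum at ωB97M-V/def2-TZVP//B3LYP-D3(BJ)/def2-SVP in the gas phase that comes to 29.8 kcal/mol. As a shift of its own, going from electronic energy to enthalpy at B3LYP-D3(BJ)/def2-SVP in the gas phase lowers the barrier, counted from the reactant at its lowest located minimum, by 1.1 kcal/mol. The step then shows a barrier in free energy (harmonic, 1 atm) above the reactant at its lowest located minimum at ωB97M-V/def2-TZVP//B3LYP-D3(BJ)/def2-SVP in the gas phase that comes to 30.8 kcal/mol. For this kind of energy, going from electronic energy to free energy (harmonic, 1 atm) at B3LYP-D3(BJ)/def2-SVP in the gas phase moves the barrier, counted from the reactant at its lowest located minimum, by 0.1 kcal/mol, which counts as about the same. Turning to the low modes, the step has a barrier in free energy (low modes after Grimme, 1 atm) above the reactant at its lowest located minimum at ωB97M-V/def2-TZVP//B3LYP-D3(BJ)/def2-SVP in the gas phase that comes to 30.6 kcal/mol. Here too, going from electronic energy to free energy (low modes after Grimme, 1 atm) at B3LYP-D3(BJ)/def2-SVP in the gas phase moves the barrier, counted from the reactant at its lowest located minimum, by 0.3 kcal/mol, which counts as about the same. The other standard state brings a barrier in free energy (harmonic, 1 M) above the reactant at its lowest located minimum at ωB97M-V/def2-TZVP//B3LYP-D3(BJ)/def2-SVP in the gas phase that comes to 30.8 kcal/mol, and beside it stands a barrier in free energy (low modes after Grimme, 1 M) above the reactant at its lowest located minimum at ωB97M-V/def2-TZVP//B3LYP-D3(BJ)/def2-SVP in the gas phase that comes to 30.6 kcal/mol.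

From where is the climb counted? The path itself begins at a starting point of its own, and the step then has a barrier in electronic energy above the minimum at the reactant end of the path at ωB97M-V/def2-TZVP//B3LYP-D3(BJ)/def2-SVP in the gas phase that comes to 31.3 kcal/mol.

Where does the step lead? The step closes with a reaction energy of -1.9 kcal/mol in electronic energy between the minima at the two ends of the path at ωB97M-V/def2-TZVP//B3LYP-D3(BJ)/def2-SVP in the gas phase. It also shows a reaction energy of -10.2 kcal/mol in electronic energy between the minima at the two ends of the path at B3LYP-D3(BJ)/def2-SVP in the gas phase. It further has a reaction energy of -5.2 kcal/mol in electronic energy between the separate, relaxed molecules of the two sides at ωB97M-V/def2-TZVP//B3LYP-D3(BJ)/def2-SVP in the gas phase. The blind forecast of -12.0 kcal/mol for the reaction energy in electronic energy between the separate, relaxed molecules of the two sides at ωB97M-V/def2-TZVP//B3LYP-D3(BJ)/def2-SVP in the gas phase lies 6.8 kcal/mol under the calculated value.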